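`O=[S:6]1(=O)[CH2:9][CH:10]=[CH:3][C:8](c2ccoc2)=[CH:5][CH2:1]1`

Bonds to be made and broken: look for C9-S6 and C1-S6 as you read this reaction, `O=[S:6]1(=O)[CH2:9][CH:10]=[CH:3][C:8](c2ccoc2)=[CH:5][CH2:1]1>>O=[S:6]=O.c1cc(/[C:8](=[CH:3]/[CH:10]=[CH2:9])[CH:5]=[CH2:1])co1`. As drawn, from left to right, this step is a cheletropic loss of sulfur dioxide from a 2,7-dihydrothiepine 1,1-dioxide to a hexa-1,3,5-triene whose middle double bond is cis along the chain. What is the reactant? You have a seven-membered ring of S6, C9, C10, C3, C8, C5 and C1, with two oxygens on S6. C9 and C1 are the two methylene carbons bonded to the sulfur. The ring holds two double bonds, C10-C3 and C8-C5, joined through the single bond C3-C8. C8 also carries a furan ring, attached at a beta carbon of that ring, while C3, C5 and C10 each carry one hydrogen. What has to happen at S6? Both C9-S6 and C1-S6 break, and S6 leaves with its two oxygens as sulfur dioxide; no new atom pair is joined. And the carbon skeleton? C9-C10 rises to a double bond. C5-C1 rises to a double bond. C3-C8 rises to a double bond. C10-C3 drops to a single bond, and C8-C5 drops to a single bond. The product chain runs C9, C10, C3, C8, C5, C1, with terminal methylene groups at C9 and C1. As its zero a barrier has the reactant at its lowest located minimum; every barrier here is an electronic energy at B3LYP-D3(BJ)/def2-SVP; the geometries are those optimised in the gas phase, and a solvent model enters by single-point energies on them. In the gas phase this step's barrier is 20.1 kcal/mol; in a conductor-like polarizable continuum model of toluene it is 20.6 kcal/mol; the shift with the change of medium is +0.5 kcal/mol. Looking at all 137 counted steps of this class, a median shift of +0.6 kcal/mol is found, and a span of +0.1 kcal/mol to +0.8 kcal/mol for eight of ten; this step, itself counted, lies within that span. Where a further step of this class comes in, add 0.6 kcal/mol to its barrier in the gas phase to estimate the one in the conductor-like model of toluene; that estimate has a margin of 0.5 kcal/mol, the farthest that the span runs from its median; the margin is on the shift alone, not on how true the continuum model is; with 0.5 kcal/mol of margin on 0.6 kcal/mol, eight cases of ten share the sign of the shift, while its size runs from +0.1 kcal/mol to +0.8 kcal/mol. Taking this step as the case, 20.1 kcal/mol plus 0.6 kcal/mol is 20.7 kcal/mol; the barrier computed in the conductor-like model of toluene is 20.6 kcal/mol; the two lie 0.1 kcal/mol apart, inside the margin; the barrier in the gas phase, left as it is, lies 0.5 kcal/mol from the value computed in the conductor-like model of toluene. With the geometries unchanged, a better level, ωB97M-V/def2-TZVP, gives this step a gas-phase barrier of 37.5 kcal/mol.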